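`C[C:4](=[S:9])[O:2][c:6]1cccc(-c2cccnc2)c1`

Student: How does the aryl group get from O2 to S9 in this molecule, and how high is the climb?

Tutor: Good question, and we can take it slowly, starting with the bonds. C6-S9 has to form and C6-O2 has to break. Here is the reaction as drawn, with the reacting atoms labelled: `C[C:4](=[S:9])[O:2][c:6]1cccc(-c2cccnc2)c1>>C[C:4]([S:9][c:6]1cccc(-c2cccnc2)c1)=[O:2]`.

As drawn, from left to right, this step is a 1,3 shift of an aryl group from oxygen to sulfur in O-aryl thiono compounds.

Let us read the left side atom by atom. C4 carries a methyl group, a double bond to S9 and a single bond to O2. O2 links C4 to C6, and C6 is a carbon of a benzene ring. That benzene ring also carries a pyridine ring, meta to C6. Now the right side. S9 links C4 to C6, and O2 stands on C4 as a carbonyl oxygen. The drawing therefore asks for a change at C4 as well: O2-C4 rises to a double bond and C4-S9 drops to a single bond. The methyl group and the pyridine ring are drawn alike on both sides of the arrow, so the atoms to watch are C6, O2, C4 and S9.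

The drawing gives us connections and leaves the energies open, so from here on we lean on the calculation. Two conventions come in at this point. Energies are given in electronic energy at B3LYP-D3(BJ)/def2-SVP in the gas phase and a barrier is counted from the minimum at the reactant end of the path, unless something else is named. Bond orders are Wiberg bond orders in the IAO basis.

Now take the two bonds at C6, namely C6-S9 and C6-O2, and read them near the start of the stretch in which they change. 3% into the stretch of the path in which the bonds change, the electronic energy at B3LYP-D3(BJ)/def2-SVP in the gas phase stands at 16.4 kcal/mol above the minimum at the reactant end of the path; C6-S9 is 2.59 Å long (bond order 0.06), C6-O2 is 1.46 Å long (0.90).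

Where does the transition state lie? The transition state is reached at 50% of the stretch of the path in which the bonds change.

Is that transition state early or late? Early or late is judged here by the bond orders: on average the two forming and breaking bonds have come 54% of their way at the transition state (early under 40%, late over 60%), which makes it central; the place on the way, in per cent of the stretch, is a second measure.

And how high is it? The calculation gives a 41.9 kcal/mol barrier above the minimum at the reactant end of the path, in electronic energy at B3LYP-D3(BJ)/def2-SVP in the gas phase. Beside it stands a 43.7 kcal/mol barrier above the minimum at the reactant end of the path, in electronic energy at ωB97M-V/def2-TZVP//B3LYP-D3(BJ)/def2-SVP in the gas phase.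

Along the path the bonds change in one stage.

Now go back to C6 and read C6-S9 and C6-O2 once more, this time on the far side of the transition state. 77% into the stretch of the path in which the bonds change, the electronic energy at B3LYP-D3(BJ)/def2-SVP in the gas phase stands at 30.0 kcal/mol above the minimum at the reactant end of the path; C6-S9 is 2.12 Å long (bond order 0.85), C6-O2 is 2.12 Å long (0.12). At 77% of that stretch the path is not yet at its end: the energy there lies 40.5 kcal/mol above the minimum at the product end of the path. The whole step has a -10.5 kcal/mol reaction energy between the minima at the two ends of the path, in electronic energy at B3LYP-D3(BJ)/def2-SVP in the gas phase.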